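One bond has to be made and two have to be broken in `c1ccc([C:3]2=[CH:6][CH2:5]C[CH2:1]2)cc1>>c1ccc([C:3]2=[CH:1]C[CH:5]=[CH:6]2)cc1.[H][H]`: H1-H5 forms, C1-H1 breaks and C5-H5 breaks. The reactant, `[CH:6]1=[C:3](c2ccccc2)[CH2:1]C[CH2:5]1`, is a cyclopentene with a phenyl group on C3. Going round the five-membered ring from C3, the atoms are C3, C6, C5, an unlabelled methylene carbon and C1, and C1 is bonded back to C3. The double bond as drawn is C3-C6. C1 and C5 flank the unlabelled methylene carbon, and each is also bonded to one atom of the double bond: C1 to C3, C5 to C6. Both are methylene carbons as drawn, each with two hydrogens. H1 leaves C1, H5 leaves C5, and the other hydrogen stays on each carbon. H1 and H5 end up bonded to one another as the free molecule `[H][H]`, and the unlabelled methylene carbon keeps both of its hydrogens.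

Removing H1 and H5 frees one valence each at C1 and C5, and the ring answers in its bond orders. No carbon-carbon bond is made or broken outright: the five ring atoms stay in the same sequence. C1-C3 rises to a double bond. C6-C5 rises to a double bond. C3-C6 drops to a single bond. The product `[CH:5]1=[CH:6][C:3](c2ccccc2)=[CH:1]C1` is a cyclopentadiene: its double bonds are C1-C3 and C6-C5, joined through the single bond C3-C6, and the unlabelled methylene carbon links C1 and C5. The phenyl group stays on C3.

No structure was relaxed in a solvent: each number there rests on single points at the gas-phase geometries and is set against the gas phase; energies are electronic, at B3LYP-D3(BJ)/def2-SVP, the barrier counted from the minimum at the reactant end of the path; 0.5 kcal/mol or less counts as about the same. The calculation gives this step a barrier of 61.0 kcal/mol in the gas phase. For acetonitrile, the conductor-like model lowers the barrier by 0.5 kcal/mol; SMD lowers it by 0.2 kcal/mol: both count as about the same as in the gas phase. For toluene, the conductor-like model lowers the barrier by 0.3 kcal/mol; SMD raises it by 0.1 kcal/mol: both count as about the same as in the gas phase. In the conductor-like model the barrier comes out about the same in acetonitrile and in toluene: 0.2 kcal/mol apart. By charge is meant the IAO charge. The named atoms are the ring carbons C1, C5, C3 and C6 with the hydrogens H5 and H1, and at them C1-H1 and C5-H5 break, H1-H5 forms, C1-C3 and C6-C5 rise to double bonds and C3-C6 drops to a single bond. Signs aside, the named atoms bear 0.37 e less charge at the transition state than at the reactant end of the path. In every 100 steps computed alike whose named atoms bear over 0.10 e less charge, signs aside, at the transition state, acetonitrile in the conductor-like model lowers the barrier in 31, raises it in 33 and leaves it about the same in 36: this step belongs to the 36 with about the same barrier; in SMD acetonitrile leaves this step's barrier about the same.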